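Look at the two reactants as drawn before you think about any energy. The methyl member is `CO[C:5](=[O:7])[CH2:2][NH:4]C`, the hydrogen member is `CO[C:5](=[O:7])[CH2:2][NH2:4]`. In both, N4 is joined to the methylene carbon C2, C2 is joined to the ester carbon C5, and C5 carries the carbonyl oxygen O7 and a methoxy group. What has to happen? The bond O7-H4 forms, the bond C2-C5 breaks, and the bond N4-H4 breaks. The five reacting atoms close a ring at the transition state, and out come `C[O+]=[C-]O` and an imine, `C=NC` or `C=N`.

Where does the one change sit? Directly on N4, an atom that gives up its bond to H4. N4 carries either a methyl group or a second hydrogen.

What would you expect from the structures alone? The forecaster reasoned that a methyl group should make the nitrogen lone pair push more readily toward the methylene carbon, which should help expel the ester carbon. It also expected the methyl group to stabilise the imine product, and it thought that the transition state would share part of that benefit. The forecaster judged that the nitrogen-hydrogen bond should be somewhat weaker in the secondary amine. Against this, it thought a methyl group close to the ester could cost something, but it expected that cost to be minor.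

Now you need energies, and a convention for them: what follows is electronic energy at ωB97M-V/def2-TZVP on geometries from B3LYP-D3(BJ)/def2-SVP in the gas phase wherever nothing else is named, with each barrier counted from the minimum at the reactant end of the path. At this level of theory, the barrier of the methyl member lies 1.6 kcal/mol below that of the hydrogen member. On the direction: the forecast that the methyl member would have the lower barrier holds: the barrier for the methyl member, 68.1 kcal/mol, is lower than that for the hydrogen member, 69.7 kcal/mol. On the size: the forecast of 2.0 kcal/mol for the gap by which the methyl member would lie below the other came out 0.4 kcal/mol too large, which counts as a hit.

Next, go through each transition state bond by bond. One word on terms: bond orders are Wiberg bond orders in the IAO basis, at B3LYP-D3(BJ)/def2-SVP. The changed group stands on N4. N4-H4 is the bond to ask about at once. The calculation gives that N4-H4 at the transition state of the methyl member, 1.39 Å, is shorter than that bond at the transition state of the hydrogen member, 1.45 Å. How far has it come? In the calculation N4-H4 has covered 78% of the way to its product bond order at the transition state of the methyl member, while N4-H4 has covered 83% of the way to its product bond order at the transition state of the hydrogen member. Its partner in the transfer is O7-H4: this level gives O7-H4 at 1.13 Å at the transition state of the methyl member and O7-H4 at 1.10 Å at the transition state of the hydrogen member. Within each member, N4-H4 and O7-H4 are about equally far along at the transition state of the methyl member, and N4-H4 and O7-H4 are about equally far along at the transition state of the hydrogen member.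

And the carbon-carbon bond? At this level C5-C2 at the transition state of the hydrogen member, 2.35 Å, and C2-C5 at the transition state of the methyl member, 2.34 Å, are about the same, and the share of its change in bond order that C5-C2 has made at the transition state of the hydrogen member, 71%, and the share of its change in bond order that C2-C5 has made at the transition state of the methyl member, 71%, are about the same. As to position on the path, the calculation finds that the transition state is late in both members.

Where does the step end? The calculation gives that the reaction energy in electronic energy between the minima at the two ends of the path at ωB97M-V/def2-TZVP//B3LYP-D3(BJ)/def2-SVP in the gas phase for the methyl member, 55.9 kcal/mol, is lower than that for the hydrogen member, 59.3 kcal/mol.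

What comes with the lower barrier in this pair?

In this pair the lower barrier at ωB97M-V/def2-TZVP goes with the shorter N4-H4 distance at the transition state.

In this pair the lower barrier goes with the lower reaction energy between the minima at the two ends of the path.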